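What has to happen to the bonds when `O=[C:9]1[C@@H:2]2[C:10](C(F)(F)F)=[CH:3][C@H:8]([O:11]1)[C:7](C(F)(F)F)=[CH:6]2>>O=[C:9]=[O:11].FC(F)(F)[c:10]1[cH:2][cH:6][c:7](C(F)(F)F)[cH:8][cH:3]1` is read from left to right?

C2-C9 and C8-O11 are the two bonds that break, and O11-C9 rises to a double bond. The step drawn here, read from left to right, is a retro-Diels-Alder loss of carbon dioxide from the bicyclic adduct of a 2-pyrone and an alkyne.

Take the left side atom by atom. The one molecule there is a bicyclic cyclic ester. C2 and C8 are its bridgeheads, each bearing one hydrogen, and three bridges run between them. One bridge is the ester unit: C9 carries the carbonyl oxygen and is bonded to C2, while O11 is bonded to C9 and to C8. The second bridge is C10 and C3, joined by a double bond, with C10 attached to C2 and C3 attached to C8. The third bridge is C6 and C7, also joined by a double bond, with C6 attached to C2 and C7 attached to C8. C10 and C7 each carry a trifluoromethyl group, and C3 and C6 each carry one hydrogen.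

The right side holds two molecules. One is carbon dioxide, built from C9, O11 and the carbonyl oxygen. The other is a benzene ring with its two trifluoromethyl groups para to each other, on C10 and C7. Its six ring atoms run C10, C2, C6, C7, C8, C3. C2-C10, C2-C6, C3-C8 and C8-C7, drawn single on the left, gain double-bond character in that ring. C10-C3 and C6-C7, drawn double on the left, become ring bonds of the same benzene.

Both levels are run on one set of geometries, from B3LYP-D3(BJ)/def2-SVP; each reaction energy is taken between the separate, relaxed molecules of the two sides; electronic energies in the gas phase are used throughout. This step's reaction energy is -47.8 kcal/mol at M06-2X/def2-TZVP and -45.0 kcal/mol at ωB97M-V/def2-TZVP; the shift is +2.8 kcal/mol. Over 367 counted steps of this class, the same change of level shifts the reaction energy by +2.7 kcal/mol in the median, by +2.4 kcal/mol to +3.2 kcal/mol in eight of ten; among those counted, this step lies inside that span. Given a further step of the class, the reaction energy at ωB97M-V/def2-TZVP is estimated as the one at M06-2X/def2-TZVP plus 2.7 kcal/mol, usually to within 0.5 kcal/mol (how far that span reaches from its median); what the margin covers is the shift's spread among the counted steps, not the error of either level. Applied to this step, the rule turns -47.8 kcal/mol into -45.1 kcal/mol (plus 2.7 kcal/mol), against -45.0 kcal/mol at ωB97M-V/def2-TZVP, a gap of 0.1 kcal/mol, inside the margin.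

How often such an estimate holds was counted on some computed cases of the class; for further cases it may hold less often.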